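For the step `CS/[CH:8]=[CH:5]/[CH:3]=[CH2:4].C[C:1](C=O)=[CH2:6]>>CS[C@H:8]1[CH:5]=[CH:3][CH2:4][C@@:1](C)(C=O)[CH2:6]1`, how high is the barrier, how long are the two forming bonds at the transition state, and where on the path does that transition state stand?

The forecaster reasoned that the methylthio group on C8 would raise the occupied orbital of the four-carbon chain and, mistakenly, that it would put that orbital's largest lobe on C8, whereas such a donor puts the larger terminal lobe on the far end, C4. It reasoned that the aldehyde group on C1 would make the empty orbital of the other molecule largest on C6. From its mistaken premise about C8, the forecaster concluded that the two large lobes should meet in C8-C6 and that this contact should be the stronger one. C4 would have to bond to C1, and the forecaster expected that contact to be the weaker one at a carbon that would end up quaternary. From this it expected a strongly uneven geometry, with C8-C6 short at the transition state and C4-C1 still stretched. The forecaster reasoned that the sulfur group and the aldehyde group should bring the barrier down from that of a bare pair of reactants. It also expected the moderate activation by the aldehyde and the building of the quaternary centre to push the barrier back up. The forecaster judged the transition state central overall because C8-C6 should be nearly formed while C4-C1 should be hardly begun.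

That closes the forecast, and the drawn structures come next. The step drawn here, read from left to right, is a Diels-Alder reaction. Partner A is `[CH2:4]=[CH:3]/[CH:5]=[CH:8]/SC`, which bears C3, C4, C5 and C8, and partner B is `[CH2:6]=[C:1](C)C=O`, which bears C1 and C6. The drawn product holds a ring of six atoms, running C8, C5, C3, C4, C1, C6 and back to C8. Two bonds form, C4-C1 and C8-C6. C3-C5 rises to a double bond, while C4-C3, C5-C8 and C1-C6 each drop to a single bond. The methylthio group stays on C8, and the methyl and aldehyde groups stay on C1.

The next matter is the saddle point between these two ends. The calculation locates it with a single imaginary frequency of 461i cm-1, in the endo arrangement, where the aldehyde carbonyl group is s-cis to the C1-C6 double bond and the reacting atoms form a ring of six atoms. The path runs in one stage.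

Now the bond that closes at the methylthio carbon. The optimised structure has a C8-C6 distance of 2.10 Å at the transition state, against a C8-C6 distance of 1.54 Å at the product end of the path. The blind forecast of 2.05 Å for C8-C6 at the transition state came out 0.05 Å too short, which counts as a hit.

The bond at the carbon that carries the methyl and aldehyde groups comes next, with a C4-C1 distance of 2.39 Å, against a C4-C1 distance of 1.54 Å at the product end of the path. The blind forecast of 2.58 Å for C4-C1 at the transition state came out 0.19 Å too long. The motion at the saddle point divides between these two bonds: C8-C6 makes up 60% of the stretching of the two forming bonds in the imaginary mode, and C4-C1 makes up 40% of the stretching of the two forming bonds in the imaginary mode.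

How far have the bonds come at this point? Charges are IAO charges and bond orders are Wiberg bond orders in the IAO basis, at B3LYP-D3(BJ)/def2-SVP. The bonds of the old framework carry a C3-C5 bond order of 1.41 at the transition state, a C4-C3 bond order of 1.51 and a C5-C8 bond order of 1.37. The alkene of partner B shows a C1-C6 bond order of 1.40. The two new contacts show a C8-C6 bond order of 0.45 and a C4-C1 bond order of 0.27. C8-C6 stands at 45% of its change in bond order, and C4-C1 stands at 27% of its change in bond order. On average the two forming bonds stand at 36% of their change in bond order, with a synchronicity of 0.76 at the transition state. The blind forecast that the transition state would be central does not hold: the transition state is early.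

What remains is the cost of reaching this structure. Unless something else is named, an energy here is an electronic energy at ωB97M-V/def2-TZVP on geometries from B3LYP-D3(BJ)/def2-SVP in the gas phase and a barrier is counted from the separated molecules. The split into distortion and interaction comes from the functional of the geometry: the 19.6 kcal/mol of electronic energy to distort partner A, the 14.2 kcal/mol of electronic energy to distort partner B and the electronic interaction energy of -20.5 kcal/mol between them add up to the barrier of 13.3 kcal/mol in electronic energy above the separated molecules at B3LYP-D3(BJ)/def2-SVP in the gas phase. The far end of the step stands at a reaction energy of -41.2 kcal/mol at ωB97M-V/def2-TZVP//B3LYP-D3(BJ)/def2-SVP in the gas phase, in electronic energy, between the separate, relaxed molecules of the two sides. Now the barrier itself: one set of structures, the saddle point and the minima on both sides as optimised at B3LYP-D3(BJ)/def2-SVP, gives a barrier in electronic energy above the separated molecules in the gas phase of 13.3 kcal/mol at B3LYP-D3(BJ)/def2-SVP, 15.4 kcal/mol at M06-2X/6-31G(d), 11.3 kcal/mol at PBE0-D3(BJ)/def2-SVP, 14.8 kcal/mol at PBE0-D3(BJ)/def2-TZVP and 19.9 kcal/mol at ωB97M-V/def2-TZVP. The blind forecast of 17.0 kcal/mol for the barrier in electronic energy above the separated molecules at ωB97M-V/def2-TZVP//B3LYP-D3(BJ)/def2-SVP in the gas phase came out 2.9 kcal/mol too low.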